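Which bonds are made and broken between the labelled atoms of `c1ccc([C:2]#[N+:4][CH2-:6])cc1.CO[CH:9]=[CH2:7]>>CO[C@H:9]1[CH2:6][N:4]=[C:2](c2ccccc2)[CH2:7]1`, and how is the barrier of this step to be read? As drawn, from left to right, this step is a 1,3-dipolar cycloaddition of a nitrile ylide to an alkene. Two bonds form: C2-C7 and C6-C9. In the ylide `[CH2-:6][N+:4]#[C:2]c1ccccc1`, C2 carries the phenyl group and is triply bonded to N4, which bears the formal positive charge; N4 is bonded to C6, a methylene carbon with the formal negative charge. The alkene `[CH2:7]=[CH:9]OC` has two distinct ends: C7 is a methylene end with two hydrogens, and C9 carries one hydrogen and the methoxy group, attached through its oxygen. C7-C9 drops to a single bond, and the triple bond of the ylide gives way to a carbon-nitrogen double bond. The product `CO[C@H:9]1[CH2:6][N:4]=[C:2](c2ccccc2)[CH2:7]1` carries neither formal charge and is a five-membered ring of C2, C7, C9, C6 and N4. In it, C2 bears the phenyl group and the double bond to N4, and C9 is a stereocentre with the methoxy group, drawn as one configuration. Measured from the separated molecules, the two barriers share one level, B3LYP-D3(BJ)/def2-SVP, which also gave geometries and harmonic frequencies; each gas counts as ideal, 1 atm, 298.15 K; in this class two molecules meet at the saddle point. The Gibbs free energy of activation is the electronic barrier plus the changes in zero-point energy and thermal enthalpy, plus the entropy term, which is minus the temperature times the change in entropy. For this step the calculation gives 8.1 kcal/mol in electronic energy and 20.6 kcal/mol in free energy: its correction is +12.5 kcal/mol. Taken alone the entropy term amounts to +12.1 kcal/mol; joining two freely moving molecules into one unit at the saddle point trades translation and rotation for vibration. 111 steps of the class are counted: their median correction is +13.1 kcal/mol, and four of five run from +12.6 kcal/mol to +13.8 kcal/mol; this step's correction lies under that range. An estimate for a further step of the class: its electronic barrier and 13.1 kcal/mol on top, give or take 0.7 kcal/mol; at least four counted steps in five bear that out. Checked on this step itself: 21.2 kcal/mol from the rule, 20.6 kcal/mol from the calculation, a distance of 0.6 kcal/mol, inside the margin; the margin is the greater distance from the median to an end of the range, so a step past the end nearer the median may still fall inside it.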